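The nitro member: `O=[N+]([O-])[C@H:1]1[CH:9]=[N:3][CH2:4]1>>O=[N+]([O-])/[CH:1]=[CH:9]\[N:3]=[CH2:4]`. The ethoxycarbonyl member: `CCOC(=O)[C@H:1]1[CH:9]=[N:3][CH2:4]1>>CCOC(=O)/[CH:1]=[CH:9]\[N:3]=[CH2:4]`.

Taken from left to right as drawn, the one reaction is a four-electron ring opening of a 1-azetine and so is the other.

Swap one group and you pass from one reaction to the other: the nitro member has a nitro group on C1, and the ethoxycarbonyl member has an ethoxycarbonyl group, bound through its carbonyl carbon, on that same atom. On the left-hand side of each reaction stands a four-membered ring of C1, C9, N3 and C4. On the right-hand side stands an open chain running C1, C9, N3, C4, with a methylene end at C4. The C1-C4 bond breaks. C1-C9 rises to a double bond, N3-C4 rises to a double bond, and C9-N3 drops to a single bond. On the left-hand side, the changed group sits directly on C1, one end of the bond that breaks. On the right-hand side, it sits on C1 as well, at one end of the new C1-C9 double bond.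

Reactants and products keep their gas-phase structures, and the solvent model is applied to these in a single-point calculation; what is compared throughout is the electronic reaction energy at B3LYP-D3(BJ)/def2-SVP; reaction energies are ranked with their signs, the more negative being the lower, and not ranked at 1.0 kcal/mol or less apart; both reaction energies are defined alike: the difference between the reactant and the product, each at its lowest located minimum, with the left-hand side subtracted.

The nitro member's reaction energy in the gas phase amounts to -8.0 kcal/mol, the ethoxycarbonyl member's to -10.1 kcal/mol: a difference of 2.1 kcal/mol, and the ethoxycarbonyl member lies lower.

In a conductor-like polarizable continuum model of acetonitrile, -7.7 kcal/mol is computed as the reaction energy of the nitro member, -8.6 kcal/mol as that of the ethoxycarbonyl member: too close to call, the difference being 0.9 kcal/mol.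

Subtracting the nitro member's reaction energy from the ethoxycarbonyl member's gives the energy of a formal exchange: the ethoxycarbonyl member's reaction forwards, the nitro member's backwards.

Putting the conductor-like model of acetonitrile in place of the gas phase shifts the nitro member's reaction energy by +0.3 kcal/mol and the ethoxycarbonyl member's by +1.5 kcal/mol: the difference goes from -2.1 kcal/mol to -0.9 kcal/mol, a change of 1.2 kcal/mol.

The count for this class covers 313 pairs built from 264 reactions: a reaction energy shifts by 0.9 kcal/mol in the median, a difference by 0.4 kcal/mol (sizes only); eight in ten differences change by 0.8 kcal/mol at most; for the 232 pairs that can be ranked in the gas phase, the ranking in the conductor-like model of acetonitrile is the same in 218, reversed in none and too close to call in 14; that count includes this pair.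

On a further pair from this class, the difference in the gas phase serves as the estimate in the conductor-like model of acetonitrile, to within 0.8 kcal/mol eight times out of ten; of the 232 ranked pairs the ranking survives in 218; the 0.4 kcal/mol of a difference compares with 0.9 kcal/mol for a reaction energy on its own: at least double; agreement between the two settings is counted; the accuracy of the continuum model is a separate matter.

For this pair the rule is off by 1.2 kcal/mol, a miss outside the 0.8 kcal/mol that covers eight pairs in ten; and a ranking is possible in the gas phase (the ethoxycarbonyl member lower) but not in the conductor-like model of acetonitrile.

How often such an estimate holds was counted on some computed cases of the class; for further cases it may hold less often.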